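Begin with the bonds, as the drawing sets them out: `[Au+:1]<-1(<-[C:3]2N(c3c(C)cc(C)cc3C)CCN2c2c(cc(C)cc2C)C)<-[C:6](CN[C:2](=[O:4])[C@]2(C)OC[C@@H](CO2)CCCCc2ccc(Cl)cc2)#[CH:5]1>>[Au:1](<-[C:3]1N(CCN1c1c(C)cc(C)cc1C)c1c(C)cc(cc1C)C)/[CH:5]=[C:6]1\C[NH+]=[C:2]([C@]2(OC[C@H](CO2)CCCCc2ccc(Cl)cc2)C)[O:4]1`

As the drawing has it, C6-O4 forms, and Au1-C6 breaks. The step is the attack of an amide oxygen on an alkyne bound to gold. What do the marks around the metal stand for? Arrows mark atoms through which ligands lend electrons to the metal, and neighbouring carbons with arrows are held side-on as one unit. And what sits on Au1? The ligands of Au1 at the start include a dimesityl imidazolidinylidene carbene. Beside that carbene lies the terminal alkyne C5-C6, whose C6 carries a methylene leading to the amide nitrogen, while C2 bears O4 and a dioxane ring. The neural network potential OrbMol v2 provided both energies and geometries. The system bears one positive charge overall, with no counterion.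

The forecaster was given the drawing, the kind of step, the method and a note on the starting form, but no number. The forecaster took the saturated carbene with its mesityl wings for a strong donor, which left the gold cation only moderately electrophilic yet still able to pull the alkyne toward attack. It reasoned that gold, on a terminal alkyne, already sat nearer C5 and would slip fully onto it as O4 attacked C6, whose alkyl arm tolerated positive charge better. The amide, it judged, already held O4 within reach, so the ring closure needed little beyond some bending of the alkyne, and O4 remained a good nucleophile, only slightly weakened by the acetal carbon beside C2. It pictured a protonated oxazoline at the end, with a strong gold-vinyl bond and a new carbon-oxygen bond replacing the side-on hold, and it called the step clearly downhill, helped by the ring nitrogen's proton leaning toward a dioxane oxygen. It took the barrier for moderate, as the charge-driven attack was easy but the alkyne had to distort and lose its gold contact at C6. For a downhill step it placed the saddle point somewhat early to central, with C6-O4 still long and Au1-C6 stretched.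

What happens along the forming bond? C6-O4 runs from 2.11 Å at the top to 1.48 Å at the finish. For C6-O4 in the transition state the forecast stood at 2.03 Å, 0.08 Å too short. And the breaking bond? At the outset Au1-C6 is 2.25 Å, at the top 2.70 Å, at the finish 3.03 Å. For Au1-C6 in the transition state the guess was 2.62 Å, 0.08 Å too short. Where does the gold go? At the top Au1-C5 comes to 2.10 Å; it is 2.21 Å at the outset and 2.05 Å at the finish. The angle Au1-C5-C6 runs from 76° through 105° at the top to 128°. The angle C3-Au1-C5 is 170° at the top and 173° at the finish. What becomes of the alkyne and the amide? At the top C5-C6 stands at 1.25 Å; it is 1.22 Å at the outset and 1.31 Å at the finish. At the outset O4-C2 is 1.21 Å, at the top 1.23 Å, at the finish 1.28 Å.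

OrbMol v2 approximates ωB97M-V/def2-TZVPD, and a small network taught at that level on similar steps corrected the electronic energies. What does the climb cost? Energies are gas-phase electronic energy, measured from the starting minimum, where nothing else is named. The step passes over an 8.0 kcal/mol barrier in electronic energy. The barrier is that of one initial conformer. The forecast of 12.0 kcal/mol for the barrier in electronic energy came out 4.0 kcal/mol too high. Counted in free energy, this step carries a free energy barrier of 8.5 kcal/mol at 298 K and one atmosphere (low modes treated after Grimme). The correction enters the electronic energy only, and the thermal terms are the potential's own. What does the step pay back? The end lies 5.9 kcal/mol below the start in electronic energy. The forecast of -14.0 kcal/mol for end minus start in electronic energy came out 8.1 kcal/mol too low. The free energy of the step at 298 K comes to -4.3 kcal/mol. The remaining steps of the cycle were left out.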